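`CC=[C:7]=[O:8].CC(C)(C)[CH:5]=[C:6]=O`

On the left, C5 of `CC(C)(C)[CH:5]=[C:6]=O` carries a tert-butyl group and one hydrogen and is double-bonded to C6, the ketene carbon that bears an unlabelled oxygen. C7 of `CC=[C:7]=[O:8]` is the corresponding carbon of the other ketene: it holds O8 by a double bond, and the carbon next to it bears a methyl group and one hydrogen. On the right stands a single molecule, `C/C=[C:7]1/[O:8][C:6](=O)[C@@H:5]1C(C)(C)C`, whose ring has four members, three carbons and one oxygen. As drawn, from left to right, this step is a [2+2] cycloaddition of two ketenes to a 4-alkylidene beta-lactone (the diketene type).

Two bonds are new on the product side. C5-C7 forms between the carbon bearing the tert-butyl group and the oxygen-bearing carbon of the methyl-substituted ketene. C6-O8 forms between the carbon of the tert-butyl ketene that bears oxygen and the oxygen of its partner. C5-C6 drops to a single bond, and C7-O8 drops to a single bond. In the product, C5 has four different neighbours, namely C6, C7, the tert-butyl group and a hydrogen, and it is drawn as a stereocentre. C6 is the carbonyl carbon of the lactone, and O8 is the ring oxygen.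

Electronic energies in the gas phase are used throughout; each reaction energy is taken between the separate, relaxed molecules of the two sides; the geometries come from B3LYP-D3(BJ)/def2-SVP and stay the same at both levels. For this step the calculation gives a reaction energy of -30.6 kcal/mol at M06-2X/def2-TZVP and of -32.5 kcal/mol at ωB97M-V/def2-TZVP; that is a shift of -1.9 kcal/mol. Over 134 counted steps of this class, the median shift is -1.9 kcal/mol and eight of ten fall between -2.5 kcal/mol and -1.3 kcal/mol; this step, not one of those counted, lies inside that span. Given a further step of the class, its reaction energy at M06-2X/def2-TZVP less 1.9 kcal/mol stands for the one at ωB97M-V/def2-TZVP, usually to within 0.6 kcal/mol (how far that span reaches from its median); what the margin covers is the shift's spread among the counted steps, not the error of either level. Worked on this step, -30.6 kcal/mol less 1.9 kcal/mol makes -32.5 kcal/mol: the value at ωB97M-V/def2-TZVP, to the tenth.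

How often such an estimate holds was counted on some computed cases of the class; for further cases it may hold less often.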